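`CC(=O)O[C@:7]1(C)[CH2:3][CH:5]=[N:9]1>>CC(=O)O/[C:7](C)=[N:9]/[CH:5]=[CH2:3]`

`C[Si](C)(C)[C@@:7]1(C)[CH2:3][CH:5]=[N:9]1>>C[Si](C)(C)/[C:7](C)=[N:9]/[CH:5]=[CH2:3]`

The pair shown is made of two reactions of a single class: from left to right as drawn, a four-electron ring opening of a 1-azetine each time.

One group separates the two structures: the group on C7 is acetoxy in the acetoxy member and trimethylsilyl in the trimethylsilyl member. The acetoxy member holds it through oxygen, the trimethylsilyl member through silicon. Now the two sides, read separately. The left-hand side of each reaction is a four-membered ring of three carbons and one nitrogen. Its atoms in order are C7, C3, C5 and N9, with N9 closing back onto C7. The right-hand side of each is an open chain with no ring, its atoms in order C3, C5, N9, C7. Bond changes, the same in both members: C3-C7 breaks. C3-C5 rises to a double bond. N9-C7 rises to a double bond. C5-N9 drops to a single bond. The changed group sits directly on C7, on both sides, and C7 is itself an atom whose bonds change.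

Reactants and products keep the structures optimised at B3LYP-D3(BJ)/def2-SVP, where their harmonic frequencies are computed as well; which member has the lower, that is the more negative, reaction energy is said only for differences above 1.0 kcal/mol; only the kind of energy changes; level and medium stay B3LYP-D3(BJ)/def2-SVP and the gas phase; for both members the reaction energy is taken between the reactant and the product, each at its lowest located minimum, right-hand side less left-hand side; the conditions behind a free energy are an ideal gas at 1 atm for each molecule, and 298.15 K.

In electronic energy the reaction energy of the acetoxy member is -10.4 kcal/mol and that of the trimethylsilyl member -7.1 kcal/mol; the acetoxy member's reaction energy is the lower of the two, by 3.3 kcal/mol.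

In free energy, -13.3 kcal/mol is computed as the reaction energy of the acetoxy member, -9.7 kcal/mol as that of the trimethylsilyl member, so that the acetoxy member lies 3.6 kcal/mol lower.

Subtracting the acetoxy member's reaction energy from the trimethylsilyl member's gives the energy of a formal exchange: the trimethylsilyl member's reaction forwards, the acetoxy member's backwards.

The step from electronic energy to free energy changes the reaction energy of the acetoxy member by -2.9 kcal/mol and that of the trimethylsilyl member by -2.6 kcal/mol; the difference between the two changes by 0.3 kcal/mol, from +3.3 kcal/mol to +3.6 kcal/mol.

From 264 reactions of this class 313 pairs were formed and counted: 0.4 kcal/mol is the median size of a difference's change, 1.5 kcal/mol that of a reaction energy's shift; in eight pairs out of ten the change is 1.0 kcal/mol or less; ranking is possible in electronic energy for 232 pairs: in free energy the ranking comes out the same in 198, opposite in none, too close to call in 34; this pair is part of that count.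

Given a further pair from this class, carry the difference in electronic energy over unchanged; eight times out of ten the difference in free energy lies within 1.0 kcal/mol of that; the ranking is kept in 198 of 232 ranked pairs; for a single reaction energy the median shift is 1.5 kcal/mol, two times the difference's 0.4 kcal/mol or more; what is measured is the change of the kind of energy, not the error of the harmonic treatment.

In this pair the difference changes by 0.3 kcal/mol, within the rule's 1.0 kcal/mol; and the acetoxy member keeps the lower reaction energy from electronic energy to free energy.

How often such an estimate holds was counted on some computed cases of the class; for further cases it may hold less often.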